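Come to the board and look at what the forecaster had. It could see the structures, the bonds that change, the level and the medium; it could see no number from the calculation. You are in the same seat for the moment. Here is the reaction as drawn: `CC(C)(C)[C:5]1=[CH:2][N:7](C)[C:1](=[O:9])[C:8]1=O>>CC(C)(C)[C:5](/[CH:2]=[N:7]/C)=[C:8]=O.[C-:1]#[O+:9]`

As drawn, from left to right, this step is a loss of carbon monoxide from a pyrrole-2,3-dione to an imidoylketene.

What can you read off the drawing? The ring has five members: N7, C1, C8, C5 and C2. C1 carries O9 and sits between N7 and C8. C8 carries the second carbonyl oxygen, C5 carries the tert-butyl group and N7 carries a methyl group. Which bonds have to go? Two bonds break, N7-C1 and C1-C8, and C1 leaves with O9 as carbon monoxide. In the open product N7-C2 rises to a double bond, C8-C5 rises to a double bond and C5-C2 drops to a single bond; in the carbon monoxide C1-O9 rises to a triple bond.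

Now follow the forecaster's thinking. It reasoned that C1-C8 should be a weak bond, since it joins two carbonyl carbons. The forecaster reasoned that N7-C1 should be short and stiff as an amide bond. The forecaster expected C1-C8 to be well extended at the saddle point. N7-C1 should be stretched by a smaller amount, with the nitrogen still holding the leaving carbon. The forecaster argued that breaking an amide bond would cost a good deal. It reasoned that the opening ring and the leaving molecule would repay only part of that at the saddle point. The forecaster concluded that the saddle point should sit near the middle of the path.

So turn to the calculation, and start with the energies. For these, unless the sentence names something else, read every energy as electronic energy with zero-point energy at ωB97M-V/def2-TZVP on geometries from B3LYP-D3(BJ)/def2-SVP in the gas phase and every barrier as measured from the minimum at the reactant end of the path. How high is the climb? The calculation arrives at a barrier that comes to 43.2 kcal/mol above the minimum at the reactant end of the path, in electronic energy with zero-point energy at ωB97M-V/def2-TZVP//B3LYP-D3(BJ)/def2-SVP in the gas phase. The blind forecast of 35.0 kcal/mol for the barrier in electronic energy with zero-point energy above the minimum at the reactant end of the path at ωB97M-V/def2-TZVP//B3LYP-D3(BJ)/def2-SVP in the gas phase proved 8.2 kcal/mol too low. And the two ends of the path? Next comes a reaction energy of 24.8 kcal/mol between the minima at the two ends of the path, in electronic energy with zero-point energy at ωB97M-V/def2-TZVP//B3LYP-D3(BJ)/def2-SVP in the gas phase.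

Now the geometry, one bond at a time. Take the bond from C1 to the ring nitrogen: the path carries you from N7-C1 measuring 1.39 Å at the reactant end of the path to N7-C1 measuring 2.14 Å at the transition state. The forecast of 1.58 Å for N7-C1 proved 0.56 Å too short. Then the bond between the two carbonyl carbons: in the optimised structures it runs from C1-C8 measuring 1.57 Å at the reactant end of the path to C1-C8 measuring 2.28 Å at the transition state. The forecast of 2.15 Å for C1-C8 proved 0.13 Å too short, which counts as a hit.

For the next question, bond orders are Wiberg bond orders in the IAO basis and charges are IAO charges, at B3LYP-D3(BJ)/def2-SVP. How far have the two breaking bonds come? The bond order of N7-C1 at the transition state, 0.29, and that of C1-C8, 0.24, are about the same. N7-C1 has covered 77% of the way to its product bond order at the transition state, and C1-C8 has covered 73% of the way to its product bond order. What about the chain that stays behind? There you find an N7-C2 bond order of 1.72, a C5-C2 bond order of 1.17 and a C8-C5 bond order of 1.49. The leaving fragment has a C1-O9 bond order of 2.35. Look also at the leaving carbon, whose charge runs from 0.37 e on C1 at the reactant end of the path to 0.19 e on C1 at the transition state.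

How many stages does the path have? Along the path the bonds change in one stage. Where on the path, then, does the saddle point stand? The two breaking bonds have made 75% of their change in bond order on average at the transition state, with a synchronicity of 0.97 at the transition state. The blind forecast that the transition state would be central does not hold: the saddle point is late.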